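`c1ccc([C:3]([CH:6]=[C:9]=[O:2])=[O:7])cc1.CS[C:5]#[CH:10]>>CS[c:5]1[o:7][c:3](-c2ccccc2)[cH:6][c:9](=[O:2])[cH:10]1`

`c1ccc([C:3]([CH:6]=[C:9]=[O:2])=[O:7])cc1.CO[C:5]#[CH:10]>>CO[c:5]1[o:7][c:3](-c2ccccc2)[cH:6][c:9](=[O:2])[cH:10]1`

The two reactions shown share their class: either one, taken from left to right as drawn, is a [4+2] cycloaddition of an alpha-oxoketene with an alkyne to a 4H-pyran-4-one.

One swap separates the two: the group on C5 is methylthio in the methylthio member and methoxy in the methoxy member. On the left-hand side of each stands the same alpha-oxoketene, `[O:2]=[C:9]=[CH:6][C:3](=[O:7])c1ccccc1`. Its C3 carries the phenyl ring and the ketone oxygen O7, and C6 links C3 to the ketene carbon C9, which carries O2. The partner is a terminal alkyne, `[CH:10]#[C:5]SC` in the methylthio member and `[CH:10]#[C:5]OC` in the methoxy member, with C5 triply bonded to C10 and a hydrogen on C10.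

The right-hand side is a single molecule in each case, `CS[c:5]1[cH:10][c:9](=[O:2])[cH:6][c:3](-c2ccccc2)[o:7]1` and `CO[c:5]1[cH:10][c:9](=[O:2])[cH:6][c:3](-c2ccccc2)[o:7]1`, and it has a six-membered ring. That ring runs O7, C3, C6, C9, C10, C5 and closes back on O7, with O2 as the carbonyl oxygen on C9. The new bonds on the right are O7-C5 and C9-C10. No pair of atoms bonded on the left is apart on the right; what goes is multiple bonding. O7-C3 drops to a single bond, and C6-C9 drops to a single bond. C3-C6 rises to a double bond, and the triple bond C5-C10 is a double bond on the right.

The changed group is bonded directly to C5, an atom whose bonds change, on both sides: on the left it sits on the alkyne carbon, on the right on the ring carbon between O7 and C10.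

Lower means more negative or less positive, and a lower member is named only where the two differ by more than 1.0 kcal/mol; the structures of reactants and products were optimised once, at B3LYP-D3(BJ)/def2-SVP, and their harmonic frequencies come from that level too; only the kind of energy changes; level and medium stay B3LYP-D3(BJ)/def2-SVP and the gas phase; one definition serves both members: right-hand side less left-hand side, taken between the separate, relaxed molecules of the two sides; each free energy is that of ideal gases at 1 atm and 298.15 K; a product that is one molecule has less free motion than the two reactants had, and only the free energy counts that loss of entropy.

Taken in electronic energy, the reaction energy is -63.2 kcal/mol in the methylthio member's case and -75.8 kcal/mol in the methoxy member's; the difference comes to 12.6 kcal/mol, and the lower value belongs to the methoxy member.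

The reaction energies in free energy are -44.7 kcal/mol (the methylthio member) and -55.9 kcal/mol (the methoxy member), so that the methoxy member lies 11.2 kcal/mol lower.

The difference, the methoxy member's reaction energy less the methylthio member's, is itself a reaction energy: that of a formal exchange, the methoxy member's reaction run forwards and the methylthio member's run backwards.

The step from electronic energy to free energy changes the reaction energy of the methylthio member by +18.5 kcal/mol and that of the methoxy member by +19.9 kcal/mol; the difference between the two changes by 1.4 kcal/mol, from -12.6 kcal/mol to -11.2 kcal/mol.

For 335 counted pairs from 231 reactions of the class, the median sizes are 18.8 kcal/mol for the shift of a reaction energy and 0.5 kcal/mol for the change of a difference; in eight pairs out of ten the change stays at 1.1 kcal/mol or less; a lower member is named in electronic energy in 218 pairs; in free energy that member stays lower in 202, gives way in none, and the call is too close in 16; the pairs counted for the class include this pair.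

For one more pair from the class, carry the difference in electronic energy over unchanged; eight times out of ten the difference in free energy lies within 1.1 kcal/mol of that; the ranking is kept in 202 of 218 ranked pairs; for a single reaction energy the median shift is 18.8 kcal/mol: at least twice a difference's 0.5 kcal/mol; the counts compare one setting with the other and give no verdict on the harmonic treatment.

Carried over unchanged, this pair's difference would be off by 1.4 kcal/mol, outside the 1.1 kcal/mol allowed; in electronic energy as in free energy, the lower reaction energy belongs to the methoxy member.

How often such an estimate holds was counted on some computed cases of the class; for further cases it may hold less often.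

With the geometries unchanged, a better level, ωB97M-V/def2-TZVP, gives electronic reaction energies of -56.2 kcal/mol for the methylthio member and -70.8 kcal/mol for the methoxy member.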